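`C1CC1[N+:8](=[CH2:5])[O-:4].C[C:1]#[C:3]Br`

Let us start with the bonds. Two new bonds have to be made: C5-C1 forms and O4-C3 forms. Nothing is cut outright as drawn. We write the two molecules side by side: `C1CC1[N+:8](=[CH2:5])[O-:4]` and `C[C:1]#[C:3]Br`. In one of them, N8 carries a cyclopropyl ring, a formal positive charge, a double bond to the methylene carbon C5 and a single bond to the negatively charged O4. In the other, C1 bears a methyl group, C3 bears the bromine, and a triple bond joins these two carbons.

Now the product, `C[C:1]1=[C:3](Br)[O:4][N:8](C2CC2)[CH2:5]1`. We trace its ring: C1, C3, O4, N8, C5 and back to C1, five members. Within it, C5-N8 drops to a single bond, and C1-C3 drops to a double bond. The formal charges on N8 and O4 are gone. The methyl group stays on C1, the bromine stays on C3 next to the ring oxygen, and the cyclopropyl ring stays on N8.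

At the transition state the reacting atoms form a ring of five atoms, the same five we have just traced.

So what do we want to know? How high is the barrier? Where along the path does the transition state lie, and how long are the two forming bonds there? Does the path pass through an intermediate? And where do the atoms stand near the product end?

Before we walk along the path we fix our conventions. For the energies, the level is B3LYP-D3(BJ)/def2-SVP in the gas phase and the energies are given in electronic energy, unless something else is named; a barrier is counted from the complex of the two partners. For the bonds, the bond orders are of Wiberg's kind, in the IAO basis.

We take the question of an intermediate to begin with, and in the calculation the path has a single stage.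

Next we go to the top of the profile and look at the two gaps, the one between the methylene carbon and the methyl-bearing carbon, and the one between the oxygen and the bromine-bearing carbon. 39% into the stretch of the path in which the bonds change, the electronic energy at B3LYP-D3(BJ)/def2-SVP in the gas phase stands at 14.9 kcal/mol above the complex of the two partners; C5-C1 is 2.21 Å long (bond order 0.32), O4-C3 is 2.16 Å long (0.28). As for its place on the path, judged by how far the bond changes have come, the transition state is early.

This height is the climb we asked about, and the computed profile has a barrier of 14.9 kcal/mol in electronic energy above the complex of the two partners at B3LYP-D3(BJ)/def2-SVP in the gas phase. With the energy taken again on the same geometries by a second functional, we get a barrier of 18.2 kcal/mol in electronic energy above the complex of the two partners at ωB97M-V/def2-TZVP//B3LYP-D3(BJ)/def2-SVP in the gas phase.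

Beyond the top, we ask where each new bond reaches the midpoint of its change. For the carbon-carbon bond, C5-C1 is half changed at 51% of the stretch of the path in which the bonds change. For the carbon-oxygen bond, O4-C3 is half changed at 59% of that stretch.

What remains is the product end. There we look at the same two distances once more, now as bonds of the closed ring, and at the energy against the starting complex. 97% into the stretch of the path in which the bonds change, the electronic energy at B3LYP-D3(BJ)/def2-SVP in the gas phase stands at 30.7 kcal/mol below the complex of the two partners; C5-C1 is 1.56 Å long (bond order 0.95), O4-C3 is 1.49 Å long (0.94).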